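Look at what sits on the reacting atoms in `COC(=O)[N:2]=[N+:9]=[N-:8].C1COC([C:6]#[CH:7])O1>>COC(=O)[n:2]1[n:9][n:8][c:6](C2OCCO2)[cH:7]1`. N2 carries the methoxycarbonyl group. N9 stands in the middle of the azide with the formal positive charge, and N8 at its end has the formal negative charge. What about the alkyne? C7 bears a hydrogen, and C6 bears the carbon that lies between the two oxygens of a five-membered ring.

As drawn, from left to right, this step is a 1,3-dipolar cycloaddition of an azide to an alkyne.

What has to happen? Two bonds form, N2-C7 and N8-C6. The product has a new five-membered ring of three nitrogens and two carbons. The hydrogen-bearing carbon ends up bonded to the nitrogen with the methoxycarbonyl group.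

Two questions are open now. How high is the saddle point on the way to that ring? And how far does that number differ from one level to the next? The saddle point and the minima on both sides were optimised at B3LYP-D3(BJ)/def2-SVP, and each of the other levels you meet here is a single point on those structures.

The level is B3LYP-D3(BJ)/def2-SVP in the gas phase, the energies are given in electronic energy and a barrier is counted from the complex of the two partners, unless something else is named. Start with the level of the geometry, where the calculation finds a barrier of 21.9 kcal/mol at B3LYP-D3(BJ)/def2-SVP in the gas phase, in electronic energy, above the complex of the two partners. For the whole path it gives a -60.9 kcal/mol reaction energy at B3LYP-D3(BJ)/def2-SVP in the gas phase, in electronic energy, between the minima at the two ends of the path.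

What comes out on those geometries at the next level? There you find a barrier of 21.1 kcal/mol at PBE0-D3(BJ)/def2-SVP//B3LYP-D3(BJ)/def2-SVP in the gas phase, in electronic energy, above the complex of the two partners. Beside it stands a -70.5 kcal/mol reaction energy at PBE0-D3(BJ)/def2-SVP//B3LYP-D3(BJ)/def2-SVP in the gas phase, in electronic energy, between the minima at the two ends of the path. From B3LYP-D3(BJ)/def2-SVP to PBE0-D3(BJ)/def2-SVP//B3LYP-D3(BJ)/def2-SVP the barrier, counted from the complex of the two partners, moves by 0.8 kcal/mol: the two values count as about the same; both barriers are in electronic energy in the gas phase.

Now take the second basis set. Here you read a barrier of 21.5 kcal/mol at PBE0-D3(BJ)/def2-TZVP//B3LYP-D3(BJ)/def2-SVP in the gas phase, in electronic energy, above the complex of the two partners. The two ends of the path are separated by a -66.5 kcal/mol reaction energy at PBE0-D3(BJ)/def2-TZVP//B3LYP-D3(BJ)/def2-SVP in the gas phase, in electronic energy, between the minima at the two ends of the path. From B3LYP-D3(BJ)/def2-SVP to PBE0-D3(BJ)/def2-TZVP//B3LYP-D3(BJ)/def2-SVP the barrier, counted from the complex of the two partners, moves by 0.4 kcal/mol: the two values count as about the same; both barriers are in electronic energy in the gas phase.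

Next comes another level on the same geometries. What does your saddle point cost now? The answer is a barrier of 24.9 kcal/mol at ωB97X-D/def2-SVP//B3LYP-D3(BJ)/def2-SVP in the gas phase, in electronic energy, above the complex of the two partners. With it goes a -68.1 kcal/mol reaction energy at ωB97X-D/def2-SVP//B3LYP-D3(BJ)/def2-SVP in the gas phase, in electronic energy, between the minima at the two ends of the path. From B3LYP-D3(BJ)/def2-SVP to ωB97X-D/def2-SVP//B3LYP-D3(BJ)/def2-SVP the barrier, counted from the complex of the two partners, rises by 3.0 kcal/mol; both barriers are in electronic energy in the gas phase.

Finally, the second basis set once again. On those geometries you now find a barrier of 26.1 kcal/mol at ωB97X-D/def2-TZVP//B3LYP-D3(BJ)/def2-SVP in the gas phase, in electronic energy, above the complex of the two partners. The path as a whole comes to a -62.4 kcal/mol reaction energy at ωB97X-D/def2-TZVP//B3LYP-D3(BJ)/def2-SVP in the gas phase, in electronic energy, between the minima at the two ends of the path. From B3LYP-D3(BJ)/def2-SVP to ωB97X-D/def2-TZVP//B3LYP-D3(BJ)/def2-SVP the barrier, counted from the complex of the two partners, rises by 4.2 kcal/mol; both barriers are in electronic energy in the gas phase.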